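The question is how high the barrier of the step `[C@@H]1(C(O)=O)[C@H]([C@@H]([C@H](c2cc(ccc2Cl)Cl)[N:8]1CCC[CH2:1][Br:7])C(OCC)=O)[C@H]1[C@H](OCc2ccccc2)[C@H]2OC(C)(C)O[C@H]2O1>>[C@H]1([C@H]2[C@H](C(=O)OCC)[C@@H]([N+:8]3([CH2:1]CCC3)[C@@H]2C(=O)O)c2cc(Cl)ccc2Cl)[C@H](OCc2ccccc2)[C@H]2OC(C)(O[C@H]2O1)C.[Br-:7]` stands and how long N8-C1 and C1-Br7 are at its transition state.

The forecaster reasoned that N8 would attack an open primary carbon at the end of its own chain. The step is a ring closure in which an amine expels bromide from its own chain. The forecaster judged the five-membered closure workable, though it expected the tether to bend the angle at C1 somewhat away from linear. It reasoned that a neutral amine and a neutral alkyl bromide would become a separated cation and anion, and it expected the gas phase to disfavour this strongly. The forecaster thought N8 would be a poor nucleophile, because the carboxylic acid and the dichlorophenyl ring on its two neighbouring carbons should draw electron density away and obstruct the approach. Against this, the forecaster expected the carboxylic acid to turn its hydroxyl group toward the departing bromide, and it thought this contact would relieve the charge separation noticeably. Other polar groups and aryl hydrogens might offer some contact as well. It also expected a modest entropy cost for freezing the chain rotors. The forecaster concluded that the barrier would lie below that of a bare closure in the gas phase. The forecaster pictured a late and highly polar transition state, with Br7 carrying much negative charge, C1-Br7 strongly stretched and N8-C1 fairly advanced.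

Geometries and energies come from the neural network potential OrbMol v2. Gas-phase free energy (298 K, 1 atm, low modes treated after Grimme) is meant, measured from the minimum on the reactant side. The ring closure comes with a reaction energy of 20.5 kcal/mol from start to end of the path, where the products stay together as an ion pair. For the height of the step, the calculation yields a barrier that comes to 30.9 kcal/mol. The blind guess of 24.0 kcal/mol for the barrier lies 6.9 kcal/mol under the calculated value. The barrier rests on one initial conformer.

Next come the two changing bonds. Wiberg bond orders are those of GFN2-xTB. The saddle point carries an N8-C1 bond order of 0.37 at the transition state beside a C1-Br7 bond order of 0.51. For the breaking bond, the optimised structures have C1-Br7 at 1.95 Å at the path's reactant end, next to C1-Br7 at 2.55 Å in the transition structure. The guess of 2.55 Å for C1-Br7 is exactly the calculated value. On the nitrogen side, the structures show N8-C1 measuring 1.52 Å at the product end of the path, next to N8-C1 at 1.96 Å at the saddle. The forecast of 2.05 Å for N8-C1 is 0.09 Å longer than the calculated value. The potential was fitted to ωB97M-V in def2-TZVPD. The uphill reaction energy belongs to the gas phase. A polar solvent stabilises the ammonium and bromide ions, and there such a ring closure runs downhill.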